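The cyclopropyl member is `FC(F)(F)[C:2]1=[C:3](C(F)(F)F)[C@@:4]2(C3CC3)O[C@@H:6]1[CH:9]=[CH:1]2>>FC(F)(F)[C:2]#[C:3]C(F)(F)F.C1CC1[c:4]1o[cH:6][cH:9][cH:1]1` and the hydrogen member is `FC(F)(F)[C:2]1=[C:3](C(F)(F)F)[C@@H:4]2O[C@H:6]1[CH:9]=[CH:1]2>>FC(F)(F)[C:2]#[C:3]C(F)(F)F.o1[cH:4][cH:1][cH:9][cH:6]1`. Taken from left to right as drawn, the one reaction is a retro-Diels-Alder loss of an alkyne from a 7-oxanorbornadiene to a furan and so is the other.

Both members start from the same kind of skeleton: a six-membered carbon ring with one oxygen atom as a bridge across it. Both also give the same alkyne. On the left-hand side of each reaction stands a single bicyclic molecule. The oxygen bridge spans C4 and C6, and the ring holds two double bonds, C2-C3 and C1-C9. C2 and C3 each carry a trifluoromethyl group. On the right-hand side stand two molecules: the alkyne, with a trifluoromethyl group on each end, and a furan, whose ring runs from the oxygen through C4, C1, C9 and C6 and back to the oxygen.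

In both reactions two bonds are gone on the right-hand side: C4-C3 and C6-C2 break. No bond appears between atoms that were apart on the left-hand side. C2-C3 is double on the left-hand side and triple on the right-hand side. C4-C1 and C9-C6 rise to a double bond, and C1-C9 drops to a single bond.

The one group that is changed stands on C4: a cyclopropyl ring in the cyclopropyl member, a hydrogen atom in the hydrogen member. It sits directly on an atom whose bonds change. On the left-hand side that atom is a bridgehead of the bicycle, and on the right-hand side it is the furan carbon bonded to the oxygen.

The same structures, those optimised in the gas phase, are used in both media; reaction energies are ranked with their signs, the more negative being the lower, and not ranked at 1.0 kcal/mol or less apart; neither the kind of energy nor the level changes: each number is an electronic reaction energy at B3LYP-D3(BJ)/def2-SVP; for both members the reaction energy is taken between the separate, relaxed molecules of the two sides, right-hand side less left-hand side. In the gas phase the cyclopropyl member shows a reaction energy of 24.7 kcal/mol, the hydrogen member one of 23.4 kcal/mol: a difference of 1.3 kcal/mol, and the hydrogen member lies lower. The cyclopropyl member has a reaction energy of 25.0 kcal/mol in a conductor-like polarizable continuum model of toluene, the hydrogen member one of 24.1 kcal/mol; the two differ by 0.9 kcal/mol: too close to call. The hydrogen member's reaction energy less the cyclopropyl member's equals the energy of an exchange on paper, in which the hydrogen member's reaction runs forwards and the cyclopropyl member's backwards. The shifts from the gas phase to the conductor-like model of toluene are +0.3 kcal/mol (the cyclopropyl member) and +0.7 kcal/mol (the hydrogen member); the difference between the two changes by 0.4 kcal/mol, from -1.3 kcal/mol to -0.9 kcal/mol. From 157 reactions of this class 202 pairs were formed and counted: the median sizes are 0.6 kcal/mol for the shift of a reaction energy and 0.2 kcal/mol for the change of a difference; in eight pairs out of ten the change stays at 0.4 kcal/mol or less; a lower member can be named in the gas phase in 108 pairs: in the conductor-like model of toluene the same member is lower in 101, the other in none, and the call is too close in 7; that count includes this pair. If a further pair from the class is to be judged, the difference in the gas phase is kept as the estimate in the conductor-like model of toluene, with 0.4 kcal/mol either way covering eight cases out of ten; of the 108 ranked pairs the ranking survives in 101; single reaction energies are shifted at least twice as much, 0.6 kcal/mol against 0.2 kcal/mol in the median; the accuracy of the continuum model is not what these counts test. This pair: a change of 0.4 kcal/mol in the difference, within the 0.4 kcal/mol that covers eight pairs in ten; the hydrogen member lies lower in the gas phase, while in the conductor-like model of toluene no lower member can be named.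

How often such an estimate holds was counted on some computed cases of the class; for further cases it may hold less often.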